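I put the step in front of me: `C[C:3](=[CH2:4])[CH2:2][S@@:5](C)=[N:6]S(=O)(=O)C#N>>C[C:3]([CH2:4][N:6](S(=O)(=O)C#N)[S:5]C)=[CH2:2]`. The forecaster thought straight away of the sulfur-nitrogen unit, and it reasoned that this unit stores charge separation. I stop there and read the drawing for myself. S5 carries a methyl group, the allyl chain through C2, and a double bond to N6. N6 carries a sulfonyl group, and that group carries a cyano group. C3 carries a methyl group and a double bond to C4, a methylene end. Across the arrow, C4-N6 forms and C2-S5 breaks. C3-C2 rises to a double bond. C4-C3 drops to a single bond. Sulfur keeps its methyl group and its link to nitrogen, which drops to a single bond.

As drawn, from left to right, this step is a [2,3] rearrangement of an allyl sulfilimine to an N-allyl sulfenamide.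

Back to the forecast. The forecaster argued that an ordinary sulfur-nitrogen single bond and an isolated alkene should lie strongly downhill of the reactant. It concluded that the transition state should resemble the reactant. The breaking bond would be only modestly lengthened at that point. The forming bond would still be long. Both ends should show partial bonding. For the barrier, the forecaster judged that the methyl group on C3 should speed the step slightly. It judged that the sulfonyl group on nitrogen should slow the step somewhat. The forecaster reasoned that these two effects should roughly cancel. It assumed that related allylic sulfur ylides rearrange readily. Its figure for the barrier would rest on that comparison.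

Now I go to the calculation, one item at a time. I begin with the bond that breaks. The path opens with C2-S5 measuring 1.88 Å at the reactant end of the path. How far has it stretched at the saddle point? The optimised structure has C2-S5 measuring 2.45 Å at the transition state. The forecast of 2.35 Å for C2-S5 was 0.10 Å too short, which counts as a hit.

Now the bond that forms. The same saddle point has C4-N6 measuring 2.41 Å. The forecast of 2.20 Å for C4-N6 was 0.21 Å too short. The path closes with C4-N6 measuring 1.48 Å at the product end of the path.

Distances are one measure. I want a second one for how far each bond has come. For that, bond orders are Wiberg bond orders in the IAO basis and charges are IAO charges, at B3LYP-D3(BJ)/def2-SVP. At the saddle point I find a bond order of 0.21 for C4-N6 at the transition state and a bond order of 0.39 for C2-S5. The allyl chain carries a bond order of 1.39 for C3-C2 and a bond order of 1.53 for C4-C3. I turn those into progress. C4-N6 has made 22% of its change in bond order. C2-S5 has made 54% of its change in bond order. At the transition state, C4-N6 is less advanced than C2-S5. Along the path C2-S5 changes before C4-N6. The two forming and breaking bonds have made 38% of their change in bond order on average at the transition state. On the look of the saddle point, the blind forecast that the transition state would be early holds: this is an early transition state. The path runs in one stage.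

Next, the atoms that change partners. Sulfur goes from S5 with a charge of 0.87 e at the reactant end of the path to S5 with a charge of 0.56 e at the transition state. Nitrogen goes from N6 with a charge of -0.94 e at the reactant end of the path to N6 with a charge of -0.84 e at the transition state. The two carbon ends remain. One runs from C2 with a charge of -0.35 e at the reactant end of the path to C2 with a charge of -0.25 e at the transition state. The other runs from C4 with a charge of -0.27 e at the reactant end of the path to C4 with a charge of -0.20 e at the transition state.

That leaves the energies. For these, here the level is ωB97M-V/def2-TZVP//B3LYP-D3(BJ)/def2-SVP in the gas phase, energies are told in electronic energy and a barrier is measured from the reactant at its lowest located minimum, save where something else is named. I settle the balance of the whole step, and the calculation sets down a reaction energy of -13.2 kcal/mol at ωB97M-V/def2-TZVP//B3LYP-D3(BJ)/def2-SVP in the gas phase, in electronic energy, between the reactant and the product, each at its lowest located minimum. Then the climb itself. The barrier in electronic energy above the reactant at its lowest located minimum in the gas phase, always with the saddle point and the minima on both sides as optimised at B3LYP-D3(BJ)/def2-SVP, comes to 17.0 kcal/mol at B3LYP-D3(BJ)/def2-SVP, 19.7 kcal/mol at B3LYP-D3(BJ)/def2-TZVP, 25.9 kcal/mol at M06-2X/def2-TZVP, 23.0 kcal/mol at ωB97X-D/6-311+G(d,p) and 26.8 kcal/mol at ωB97M-V/def2-TZVP. The blind forecast of 17.0 kcal/mol for the barrier in electronic energy above the reactant at its lowest located minimum at ωB97M-V/def2-TZVP//B3LYP-D3(BJ)/def2-SVP in the gas phase was 9.8 kcal/mol too low.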